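Look at what sits on the reacting atoms in `C[c:3]1[n:7][cH:6][cH:9][n:8][n:2]1.CC/[CH:4]=[CH:10]/C=O>>CC[C@@H:4]1[C@H:9]2[CH:6]=[N:7][C@:3](C)([N:2]=[N:8]2)[C@H:10]1C=O`. The step drawn here, read from left to right, is a Diels-Alder reaction of an azine with an alkene. The azine is a six-membered ring of three nitrogens and three carbons. In it, C3 carries the methyl group and has N2 and N7 as ring neighbours, while C9 carries a hydrogen and has N8 and C6 as ring neighbours. The alkene partner is an open-chain aldehyde: C10 carries a hydrogen and the aldehyde group, C4 carries a hydrogen and the ethyl group, and those two groups stand trans across the C10-C4 double bond. On the product side, C3-C10 and C9-C4 are new bonds, and no link between two atoms is gone. C3 and C9 are now the bridgeheads of a single bicyclic molecule, joined by three two-atom bridges: N7-C6, N2-N8 and C10-C4. C10-C4 drops to a single bond. In the former azine ring, C3-N2, N8-C9, C3-N7 and C6-C9 each drop to a single bond, while N2-N8 and N7-C6 each rise to a double bond. C3 now holds the methyl group, N2, N7 and C10; C9 holds a hydrogen, N8, C6 and C4. The two levels differ in how the energy is computed, not in the structures: the geometries are those of B3LYP-D3(BJ)/def2-SVP; the comparison is of electronic energies in the gas phase; reaction energies are differences between the separate, relaxed molecules of the two sides. From M06-2X/def2-TZVP to ωB97M-V/def2-TZVP this step's reaction energy goes from -10.3 kcal/mol to -13.8 kcal/mol: the reaction energy shifts by -3.5 kcal/mol. Within the class, over 586 counted steps, the shift has its median at -3.1 kcal/mol; -3.7 kcal/mol to -2.6 kcal/mol holds eight of ten; this step, one of those counted, lies inside that span. For a further step of this class, the class's rule gives that step's reaction energy at ωB97M-V/def2-TZVP as the one at M06-2X/def2-TZVP less 3.1 kcal/mol, give or take 0.6 kcal/mol, as far as that span reaches from the median; it is the shift's spread that the margin measures: how near either level comes to the true value is another matter. For this step the rule yields -10.3 kcal/mol less 3.1 kcal/mol, that is -13.4 kcal/mol, where ωB97M-V/def2-TZVP gives -13.8 kcal/mol; the difference, 0.4 kcal/mol, is inside the margin.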